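The bonds to be made and broken in `FC(F)(F)[C:9]([CH:8]=[CH2:1])=[O:6].C1CO[CH:7]=[CH:5]C1>>FC(F)(F)[C:9]1=[CH:8][CH2:1][C@H:5]2CCCO[C@H:7]2[O:6]1` can be named from the labels alone. C1-C5 forms and O6-C7 forms. Nothing breaks outright: C1-C8 drops to a single bond, C9-O6 drops to a single bond and C5-C7 drops to a single bond, while C8-C9 rises to a double bond. Consider the atoms along the open-chain structure. C1 is the terminal methylene carbon of a vinyl group, joined to C8, which bears one hydrogen. C8 is joined to C9, the carbonyl carbon, and C9 also carries the trifluoromethyl group. O6 is the carbonyl oxygen. So C1, C8, C9 and O6 make a chain of four atoms with a double bond at each end and a single bond in the middle. The second structure is a six-membered ring with one oxygen and three methylene groups, and its one double bond joins C5 to C7. C7 is bonded to the ring oxygen; C5 is bonded to a methylene group. The two ends of the chain, C1 and O6, meet the two atoms of that double bond, C1 at C5 and O6 at C7, so the middle of the chain carries the one double bond of the new ring. The drawn product has a new six-membered ring of O6, C9, C8, C1, C5 and C7, and it shares the C5-C7 bond with the old ring. C7 now bears two oxygen atoms, O6 and the old ring oxygen, and C5 and C7 are both stereocentres as drawn. The trifluoromethyl group stays on C9, now an alkene carbon. At the saddle point the reacting atoms form a ring of six atoms, and the shape is exo.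

No structure was relaxed in a solvent: each number there rests on single points at the gas-phase geometries and is set against the gas phase; energies are electronic, at B3LYP-D3(BJ)/def2-SVP, the barrier counted from the complex of the two partners; 0.5 kcal/mol or less counts as about the same. For this step the calculation gives a barrier of 18.4 kcal/mol in the gas phase. In the conductor-like model acetonitrile lowers the barrier by 3.1 kcal/mol and toluene lowers it by 1.6 kcal/mol. In SMD acetonitrile lowers the barrier by 3.4 kcal/mol and toluene lowers it by 1.7 kcal/mol. For each solvent the two continuum models, the conductor-like one and SMD, give barriers within 0.5 kcal/mol of each other. The charges are IAO charges. The labelled atoms are, as drawn, C1, C8, C9 and O6 of the open-chain ketone and C5 and C7 of the ring partner; at them C1-C5 and O6-C7 form, C1-C8, C9-O6 and C5-C7 each go to a single bond, and C8-C9 rises to a double bond. Signs aside, the labelled atoms bear 0.12 e more charge at the transition state than at the reactant end of the path. Of every 100 steps computed alike whose labelled atoms bear over 0.10 e more charge, signs aside, at the transition state, acetonitrile in the conductor-like model lowers the barrier in 64, leaves it about the same in 20 and raises it in 16: this step is one of the 64 with the lower barrier; in SMD acetonitrile lowers this step's barrier.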